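How high is the barrier of the step drawn here, and how long is the new bond at its transition state? The step as drawn is `C=C1[C@H]2[C@H](C[C@](C(=O)C2)(C)/[CH:6]=[CH:2]/[C:5](=O)CC)OC1=O.[S-:3]CCO>>[C@]1(C)(C[C@@H]2OC(C(=C)[C@@H]2CC1=O)=O)[C@@H:6](/[CH:2]=[C:5](\CC)[O-])[S:3]CCO`. The substrate has a six-membered carbon ring fused to a five-membered ring ester, which bears an exocyclic methylene group. A quaternary ring carbon carries a methyl group and a side chain, in which C6 is double-bonded to C2 and C2 is joined to the carbonyl carbon C5, which bears an ethyl group. In the hydroxyethanethiolate, S3 carries the negative charge and a two-carbon chain links it to a hydroxyl group. On the right, C6-S3 is a new bond, C6-C2 falls to a single bond, C2-C5 becomes double, and the oxygen on C5 ends singly bonded and carries the negative charge.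

As drawn, the step is a conjugate addition of a thiolate to an unsaturated carbonyl compound.

The forecaster had the structures, the bonds that change, the method and the questions, but no number. The forecaster reasoned that a thiolate would be a very good nucleophile and that little reorganisation would be needed. The forecaster expected the quaternary ring carbon beside C6 to obstruct the approach of sulfur and to raise the barrier above that of a simple enone. It reasoned that the ring ketone and the hydroxyl group could offset part of that penalty by helping with the developing charge. The forecaster reasoned that the long and soft bond to sulfur would leave C6-S3 at the saddle point stretched well beyond a fully formed bond.

OrbMol v2 (a neural network potential) gave both energies and geometries. The potential was built to copy ωB97M-V/def2-TZVPD. A small network taught on similar steps at the potential's target DFT level corrected geometries and energies alike. The measure is gas-phase electronic energy, from the complex of the two partners.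

For this step the computation gives a 6.0 kcal/mol barrier. The blind forecast of 9.0 kcal/mol for the barrier proved 3.0 kcal/mol too high. The same step carries a -1.8 kcal/mol reaction energy, between the minima at either end. The start is one located arrangement of the partners, in one conformer, which need not be the lowest.

Next comes the saddle point itself. Charges and Wiberg bond orders come from GFN2-xTB. The saddle point shows a bond order of 0.42 for C6-S3 in the transition structure, a bond order of 1.47 for C6-C2 and a bond order of 1.25 for C2-C5. The substrate has taken up electron density at the transition state, and the hydroxyethanethiolate has given up electron density at the transition state.

For the new bond, the optimised structures have C6-S3 of length 1.89 Å in the path's last minimum and C6-S3 measuring 2.38 Å at the saddle. The forecast of 2.40 Å for C6-S3 lay 0.02 Å too long. Not drawn is a hydrogen bond at the transition state and at the end, from a hydroxyl hydrogen to an oxygen (one bond from C5). The saddle point lies below the separated partners.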